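Start with the ring of atoms in which the bonds change, and to find it, take the reaction as drawn: `C[C:3](C)=[S+:8][O-:6].O=C/[CH:2]=[CH:5]/C(F)(F)F>>C[C:3]1(C)[S:8][O:6][C@H:5](C(F)(F)F)[C@H:2]1C=O`. Which atoms make up that ring? At the saddle point the reacting atoms form a ring of five: C3, S8 and O6 from the left-hand molecule, C5 and C2 from the right-hand one.

What do you see in the left-hand molecule, `C[C:3](C)=[S+:8][O-:6]`? C3 carries two methyl groups and is doubly bonded to S8. S8 bears a formal plus charge, and O6, singly bonded to S8, bears a formal minus charge. So you have a unit of three atoms with a carbon at one end and an oxygen at the other.

Now the right-hand molecule, `O=C/[CH:2]=[CH:5]/C(F)(F)F`. Its double bond is C2-C5. C2 carries the aldehyde group, C5 carries the trifluoromethyl group, and each of the two also holds one hydrogen.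

What links to what? Read the product, `C[C:3]1(C)[S:8][O:6][C@H:5](C(F)(F)F)[C@H:2]1C=O`. C3 is now bonded to C2, and O6 is now bonded to C5, so two bonds form: C3-C2 and O6-C5. C3-S8 drops to a single bond, and so does C2-C5. The drawn product keeps S8 bonded to O6, and its formal charges are gone. You can walk round its ring of five members from C3 to S8, on to O6, on to C5, on to C2 and back to C3. The two methyl groups stay on C3, and C2 and C5 are stereocentres as drawn. Which transition state is this? The calculation has it exo, with the aldehyde's carbonyl group s-trans to the C2-C5 double bond.

Each number in a solvent rests on single points at the gas-phase geometries, in electronic energy at B3LYP-D3(BJ)/def2-SVP, and is set against the gas phase; the barrier is counted from the complex of the two partners; up to 0.5 kcal/mol counts as about the same. For this step the calculation gives a barrier of 15.5 kcal/mol in the gas phase. For acetonitrile, the conductor-like model raises the barrier by 0.6 kcal/mol; SMD raises it by 0.4 kcal/mol: the second counts as about the same as in the gas phase. For toluene, the conductor-like model raises the barrier by 0.3 kcal/mol; SMD raises it by 0.3 kcal/mol: both count as about the same as in the gas phase. In the conductor-like model the barrier comes out about the same in acetonitrile and in toluene: 0.3 kcal/mol apart. By charge is meant the IAO charge. The labelled atoms are C2, C3, C5, O6 and S8 as drawn, where C3-C2 and O6-C5 form and where C3-S8 and C2-C5 drop to single bonds. Signs aside, the labelled atoms bear 0.50 e less charge at the transition state than at the reactant end of the path. Of every 100 steps computed alike whose labelled atoms bear over 0.10 e less charge, signs aside, at the transition state, acetonitrile in the conductor-like model lowers the barrier in 31, leaves it about the same in 36 and raises it in 33: this step is one of the 33 with the higher barrier; in SMD acetonitrile leaves this step's barrier about the same. A basis as small as def2-SVP describes oxidised sulfur poorly. This step's gas-phase barrier is better taken from ωB97M-V/def2-TZVP, which on the same geometries gives 23.6 kcal/mol.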